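At the reactant end of the path, before any bond has started to change, the step is drawn as `COC(=O)C[C@@:9]1(C(F)(F)F)[CH2:7][C:8](=O)[O:4]1>>COC(=O)C[C:9](C(F)(F)F)=[CH2:7].O=[C:8]=[O:4]`. The step drawn here, read from left to right, is a loss of carbon dioxide from a beta-lactone ([2+2] cycloreversion to an alkene). The reactant, `COC(=O)C[C@@:9]1(C(F)(F)F)[CH2:7][C:8](=O)[O:4]1`, holds a four-membered ring: C9 is joined to C7, C7 to C8, C8 to O4, and O4 back to C9. C8 is the carbonyl carbon of the lactone; it carries a doubly bonded oxygen outside the ring, an atom with no label, and a single bond to O4 inside the ring. O4 is the ring oxygen and bridges C8 and C9. C7 is a methylene group, bearing two hydrogens and nothing else beyond its ring neighbours C8 and C9. C9 is the substituted ring atom. It bears two groups outside the ring: a trifluoromethyl group, attached directly, and a methylene group that carries the methyl ester group. With C7 and O4 these give C9 four different neighbours, and it is drawn as a stereocentre of defined configuration.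

All four bonds that change belong to the ring. Two of them break, C7-C8 and C9-O4, and these two share no atom. No bond forms between atoms that were not already joined. The other two ring bonds stay: C7-C9 rises to a double bond, and O4-C8 rises to a double bond. The ring thereby opens into two molecules. One holds C8, O4 and the unlabelled carbonyl oxygen: this is carbon dioxide, `O=[C:8]=[O:4]`, with C8 doubly bonded to each oxygen. The other holds C7 and C9 with everything that C9 carried: this is the alkene `COC(=O)C[C:9](C(F)(F)F)=[CH2:7]`, which has a methylene end at C7 and, at C9, the trifluoromethyl group and the methylene group that carries the ester. C9 has three neighbours in this product, and the stereocentre of the reactant is gone. The ester group and the trifluoromethyl group take part in no bond change as drawn, and no hydrogen moves from one atom to another.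

A bond's progress is the share made of its change in Wiberg bond order from end to end of the path; the energies, electronic, in the gas phase, at B3LYP-D3(BJ)/def2-SVP, count from the minimum at the reactant end of the path. This step's barrier is 41.3 kcal/mol and its reaction energy -13.8 kcal/mol. At the saddle point C7-C8 measures 1.81 Å (bond order 0.53) and C9-O4 measures 2.12 Å (bond order 0.21). There the two breaking bonds have come 61% of their way on the mean; in its class, 142 steps computed alike, the median is 59% and eight of ten lie between 57% and 60%: this step lies at the upper edge of that span, within a point of its end. Halved at the median of their reaction energies, -14.7 kcal/mol, these steps show a median of 59% at the saddle points of the more downhill half and of 59% in the other half: within a point of each other: in this class the two halves do not part; this step is of the less downhill half. The 87 classes computed alike, cut in three by their median reaction energies: in the most downhill third (-107.9 kcal/mol to -31.5 kcal/mol) the classes' saddle points lie at a median of 27%, in the middle third at 39%, in the third at the uphill end (-9.5 kcal/mol to +39.7 kcal/mol) at 51%; this step's class, at -14.7 kcal/mol, is of the middle third; for related steps textbooks know this direction, the more downhill the earlier the saddle point, as the Hammond postulate. Of every 100 steps of this step's class 0 have the bond in C7-C8's place further along at the saddle point, 98 the one in C9-O4's place, and in 2 the two are level or no call can be made; in this step C9-O4 is the further along. In this step's class the bonds have come within 2 points of the class's median in eight of ten or more of the steps: so much to allow for on a next step of the class.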